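In `C/[CH:4]=[CH:7]/[CH:3]=[CH:6]/CO.FC(F)[CH:8]=[O:2]>>C[C@@H:4]1[CH:7]=[CH:3][C@H:6](CO)[C@H:8](C(F)F)[O:2]1`, a methyl group stands on C4 and a hydroxymethyl group on C6, the two ends of the diene C4, C7, C3, C6. The aldehyde carbon C8 carries a difluoromethyl group and is double-bonded to O2. The step drawn here, read from left to right, is a hetero-Diels-Alder reaction of a diene with a heterodienophile. C6-C8 and C4-O2 form. C7-C4, C6-C3 and C8-O2 each drop to a single bond, while C3-C7 rises to a double bond. The ring of the product holds six atoms: C4, C7, C3, C6, C8 and O2.

From the structures, one would expect an aldehyde to be a poor partner for a diene. The forecaster reasoned that the difluoromethyl group would make C8 markedly electrophilic and bring the barrier down. The forecaster expected the methyl and hydroxymethyl groups to help the approach slightly and to add some cost of their own. The forecaster reasoned that the electronic barrier would reflect only the cost of bending the diene and the repulsion at the forming bonds. The forecaster reasoned that trading two pi bonds for two sigma bonds would make the reaction clearly exothermic. It reasoned that losing the strong carbon-oxygen double bond would release less energy than in an all-carbon counterpart.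

For the numbers themselves, unless something else is named, barriers are counted from the separated molecules and given in electronic energy, in the gas phase, at ωB97M-V/def2-TZVP//B3LYP-D3(BJ)/def2-SVP. The calculation finds a barrier of 14.9 kcal/mol at ωB97M-V/def2-TZVP//B3LYP-D3(BJ)/def2-SVP in the gas phase, in electronic energy, above the separated molecules. The blind forecast of 22.0 kcal/mol for the barrier in electronic energy above the separated molecules at ωB97M-V/def2-TZVP//B3LYP-D3(BJ)/def2-SVP in the gas phase proved 7.1 kcal/mol too high.

That figure depends on its starting point. The same saddle point also has a barrier of 17.6 kcal/mol at ωB97M-V/def2-TZVP//B3LYP-D3(BJ)/def2-SVP in the gas phase, in electronic energy, above the complex of the two partners. Counted from the complex of the two partners the barrier in electronic energy at B3LYP-D3(BJ)/def2-SVP in the gas phase is 6.6 kcal/mol higher than counted from the separated molecules. One caution: in a basis of this size each partner borrows the other's basis functions once the two are close, which lowers the complex and the transition state by a few kcal/mol against the separated molecules (basis-set superposition).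

The next thing to vary is the level of theory, with the geometries held. One set of structures, the saddle point and the minima on both sides as optimised at B3LYP-D3(BJ)/def2-SVP, gives a barrier in electronic energy above the separated molecules in the gas phase of 7.5 kcal/mol at B3LYP-D3(BJ)/def2-SVP, 12.6 kcal/mol at M06-2X/6-311+G(d,p), 9.8 kcal/mol at M06-2X/6-31G(d), 15.0 kcal/mol at M06-2X/def2-TZVP and 14.9 kcal/mol at ωB97M-V/def2-TZVP. Taken one at a time, in electronic energy in the gas phase, the change from B3LYP-D3(BJ)/def2-SVP to M06-2X/6-31G(d)//B3LYP-D3(BJ)/def2-SVP raises the barrier, counted from the separated molecules, by 2.3 kcal/mol. Likewise, in electronic energy in the gas phase, the change from B3LYP-D3(BJ)/def2-SVP to M06-2X/6-311+G(d,p)//B3LYP-D3(BJ)/def2-SVP raises the barrier, counted from the separated molecules, by 5.1 kcal/mol. Finally, in electronic energy in the gas phase, the change from B3LYP-D3(BJ)/def2-SVP to M06-2X/def2-TZVP//B3LYP-D3(BJ)/def2-SVP raises the barrier, counted from the separated molecules, by 7.5 kcal/mol.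

The medium comes last, with four continuum treatments of two solvents. Going from the gas phase to a conductor-like polarizable continuum model of toluene at B3LYP-D3(BJ)/def2-SVP, in electronic energy, moves the barrier, counted from the separated molecules, by 0.8 kcal/mol: the two values count as about the same. For the second toluene model, going from the gas phase to the SMD (solvation model based on density) continuum model of toluene at B3LYP-D3(BJ)/def2-SVP, in electronic energy, raises the barrier, counted from the separated molecules, by 1.4 kcal/mol. Going from the gas phase to a conductor-like polarizable continuum model of acetonitrile at B3LYP-D3(BJ)/def2-SVP, in electronic energy, raises the barrier, counted from the separated molecules, by 1.4 kcal/mol. Alongside it, going from the gas phase to the SMD (solvation model based on density) continuum model of acetonitrile at B3LYP-D3(BJ)/def2-SVP, in electronic energy, raises the barrier, counted from the separated molecules, by 1.8 kcal/mol.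

The step leads to the ring of `C[C@@H]1C=C[C@H](CO)[C@H](C(F)F)O1`. The path carries a reaction energy of -25.2 kcal/mol at B3LYP-D3(BJ)/def2-SVP in the gas phase, in electronic energy, between the minima at the two ends of the path. It also carries a reaction energy of -27.7 kcal/mol at ωB97M-V/def2-TZVP//B3LYP-D3(BJ)/def2-SVP in the gas phase, in electronic energy, between the minima at the two ends of the path. The overall step has a reaction energy of -34.5 kcal/mol at ωB97M-V/def2-TZVP//B3LYP-D3(BJ)/def2-SVP in the gas phase, in electronic energy, between the separate, relaxed molecules of the two sides. The blind forecast of -23.0 kcal/mol for the reaction energy in electronic energy between the separate, relaxed molecules of the two sides at ωB97M-V/def2-TZVP//B3LYP-D3(BJ)/def2-SVP in the gas phase proved 11.5 kcal/mol too high.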